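`C[B:5](C)[C:8](C)(C)[C:2](C1OCCO1)=[O:6]`

In the reactant, boron B5 carries two methyl groups and is bonded to C8. C8 also bears two methyl groups and is joined to the carbonyl carbon C2. C2 is double-bonded to the oxygen O6, and its remaining substituent is a five-membered ring with two oxygen atoms, attached through the ring carbon that lies between them. The reaction as drawn is `C[B:5](C)[C:8](C)(C)[C:2](C1OCCO1)=[O:6]>>C[B:5](C)[O:6][C:2](C1OCCO1)=[C:8](C)C`. On the right, B5-O6 forms and B5-C8 breaks, C8-C2 rises to a double bond, and C2-O6 drops to a single bond. The step drawn here, read from left to right, is a 1,3-shift of boron from carbon to oxygen in an alpha-boryl ketone.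

The forecaster pictured a cyclic transition state with boron bound to both C8 and O6. The forecaster reasoned that a lone pair of the carbonyl oxygen would enter the empty p orbital on boron. The forecaster expected this contact to make the step easy. The forecaster argued that the gain of a boron-oxygen bond over a boron-carbon bond should outweigh the cost of trading the carbonyl double bond for a carbon-carbon double bond and a carbon-oxygen single bond. The forecaster thought that the two methyl groups on C8 would also help the developing alkene. The forecaster concluded that the step would be exothermic.

Now the height of the climb. Unless something else is named, an energy here is an electronic energy at ωB97M-V/def2-TZVP on geometries from B3LYP-D3(BJ)/def2-SVP in the gas phase and a barrier is counted from the reactant at its lowest located minimum. The step has to pass a 10.7 kcal/mol barrier at ωB97M-V/def2-TZVP//B3LYP-D3(BJ)/def2-SVP in the gas phase, in electronic energy, above the reactant at its lowest located minimum. The blind forecast of 12.0 kcal/mol for the barrier in electronic energy above the reactant at its lowest located minimum at ωB97M-V/def2-TZVP//B3LYP-D3(BJ)/def2-SVP in the gas phase lies 1.3 kcal/mol over the calculated value and counts as a hit.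

Zero-point energy is the vibrational energy that a structure keeps even at absolute zero. With this term included, the step shows a 10.9 kcal/mol barrier at ωB97M-V/def2-TZVP//B3LYP-D3(BJ)/def2-SVP in the gas phase, in electronic energy with zero-point energy, above the reactant at its lowest located minimum. Enthalpy comes next, and the calculation finds a 10.1 kcal/mol barrier at ωB97M-V/def2-TZVP//B3LYP-D3(BJ)/def2-SVP in the gas phase, in enthalpy, above the reactant at its lowest located minimum. Free energy in the harmonic treatment brings a 12.9 kcal/mol barrier at ωB97M-V/def2-TZVP//B3LYP-D3(BJ)/def2-SVP in the gas phase, in free energy (harmonic, 1 atm), above the reactant at its lowest located minimum. The treatment of low modes after Grimme yields a 12.0 kcal/mol barrier at ωB97M-V/def2-TZVP//B3LYP-D3(BJ)/def2-SVP in the gas phase, in free energy (low modes after Grimme, 1 atm), above the reactant at its lowest located minimum. A change of standard state then gives a 12.9 kcal/mol barrier at ωB97M-V/def2-TZVP//B3LYP-D3(BJ)/def2-SVP in the gas phase, in free energy (harmonic, 1 M), above the reactant at its lowest located minimum and a 12.0 kcal/mol barrier at ωB97M-V/def2-TZVP//B3LYP-D3(BJ)/def2-SVP in the gas phase, in free energy (low modes after Grimme, 1 M), above the reactant at its lowest located minimum.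

The remaining question is where the step leads. The geometry level shows a reaction energy of -27.4 kcal/mol at B3LYP-D3(BJ)/def2-SVP in the gas phase, in electronic energy, between the minima at the two ends of the path. The path ends with a reaction energy of -25.2 kcal/mol at ωB97M-V/def2-TZVP//B3LYP-D3(BJ)/def2-SVP in the gas phase, in electronic energy, between the minima at the two ends of the path. The step also has a reaction energy of -23.8 kcal/mol at ωB97M-V/def2-TZVP//B3LYP-D3(BJ)/def2-SVP in the gas phase, in electronic energy, between the reactant and the product, each at its lowest located minimum. The blind forecast of -20.0 kcal/mol for the reaction energy in electronic energy between the reactant and the product, each at its lowest located minimum at ωB97M-V/def2-TZVP//B3LYP-D3(BJ)/def2-SVP in the gas phase lies 3.8 kcal/mol over the calculated value.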